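On seeing the two structures, the forecaster thought of a ring closure in which both ends of the nitrile oxide would add across the alkene through one transition state. To fix the names: partner A is `COc1ccc([C:7]#[N+:4][O-:2])cc1`, which bears O2, N4 and C7, and partner B is `[CH2:1]=[CH:6]SC`, which bears C1 and C6. The labelled reaction is `COc1ccc([C:7]#[N+:4][O-:2])cc1.CS[CH:6]=[CH2:1]>>COc1ccc([C:7]2=[N:4][O:2][C@@H:6](SC)[CH2:1]2)cc1`. As drawn, C7-C1 forms and O2-C6 forms, so a five-membered ring closes that holds C7, N4, O2, C6 and C1. In the product the methylthio group stands on C6, next to the ring oxygen, and C1 is a plain methylene carbon joined to C7.

The forecaster reasoned that the methylthio group on C6 would feed electrons into the double bond, and that C1 would therefore be the nucleophilic end of the alkene. It reasoned that C7 would be the electrophilic end of the other molecule. The main orbital contact was expected to run between these two carbons, so the forecaster pictured a tighter contact there than between O2 and C6. The oxygen end was thought to be the less reactive terminus, and the carbon next to sulfur was expected to be slower to bond.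

On the energy side, the forecaster argued that the methoxy group on the aryl ring would push electrons into the nitrile oxide and would blunt its appetite for them. The two molecules would then be a somewhat mismatched pair of donors, which should cost something in the barrier. The forecaster assumed that the complex of the two molecules would lie only slightly below the free molecules. It reasoned that both new bonds would still be long at the top of the hill, and that neither molecule would have changed its shape much by then. From that the forecaster concluded that the transition state would come early on the path.

Now to what the calculation delivers, starting with the geometry. The reacting atoms form a ring of five atoms at the saddle point, and the vibration that carries the system over it appears as a single imaginary frequency of 375i cm-1. For the carbon-carbon contact the optimised structure has C7-C1 at 2.18 Å at the transition state. The forecast of 2.15 Å for C7-C1 was 0.03 Å too short, which counts as a hit. The contact from oxygen to the sulfur-bearing carbon is the other distance to check, and here the saddle point shows O2-C6 at 2.50 Å. On this distance, the forecast of 2.45 Å for O2-C6 was 0.05 Å too short, which counts as a hit.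

Next comes the cost of getting there. A word on conventions: the level is ωB97M-V/def2-TZVP//B3LYP-D3(BJ)/def2-SVP in the gas phase and the energies are given in electronic energy, unless something else is named; a barrier is counted from the complex of the two partners. Counted from the free molecules at the level of the geometry, the climb comes out as a barrier of 6.0 kcal/mol in electronic energy above the separated molecules at B3LYP-D3(BJ)/def2-SVP in the gas phase. That figure can be split by partner. Bending the nitrile oxide takes 17.4 kcal/mol of electronic energy to distort partner A into its transition-state shape at B3LYP-D3(BJ)/def2-SVP in the gas phase. The alkene needs 3.4 kcal/mol of electronic energy to distort partner B into its transition-state shape at B3LYP-D3(BJ)/def2-SVP in the gas phase. Against these two costs stands an electronic interaction energy of -14.7 kcal/mol between the two distorted partners at the transition state at B3LYP-D3(BJ)/def2-SVP in the gas phase. Counted from the complex, the climb comes to a barrier of 18.3 kcal/mol in electronic energy above the complex of the two partners at ωB97M-V/def2-TZVP//B3LYP-D3(BJ)/def2-SVP in the gas phase. As for the height, the blind forecast of 13.0 kcal/mol for the barrier in electronic energy above the complex of the two partners at ωB97M-V/def2-TZVP//B3LYP-D3(BJ)/def2-SVP in the gas phase was 5.3 kcal/mol too low.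

What remains is where on the path the saddle point sits. For the terms used, by bond order is meant the Wiberg bond order in the IAO basis, by charge the IAO charge, at B3LYP-D3(BJ)/def2-SVP. For the two new bonds, the two forming bonds have made 25% of their change in bond order on average at the transition state. The blind forecast that the transition state would be early holds: this is an early transition state.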